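Next to the reacting atoms of `COC(=O)C[NH2+:6][BH3-:8].C[C:4](c1ncco1)=[O:7]>>COC(=O)C[NH:6][BH2:8].C[C@@H:4](c1ncco1)[OH:7]` stand, in one molecule, a methylene carbon that carries a methyl ester group and, in the other, a methyl group and an oxazole ring. As drawn, from left to right, this step is a transfer of two hydrogens from an amine borane to a carbonyl group. The amine borane `[BH3-:8][NH2+:6]CC(=O)OC` is the borane adduct of glycine methyl ester: N6 bears the formal positive charge and is bonded to B8, to the methylene carbon and to two hydrogens, one of them H6. B8 bears the formal negative charge and three hydrogens, one of them H8. The carbonyl partner `C[C:4](=[O:7])c1ncco1` is a ketone: C4 is double-bonded to O7 and joined to the methyl group and to the ring carbon that lies between the ring nitrogen and the ring oxygen. That ring has five atoms. H6 passes from N6 to O7: H6-N6 breaks and H6-O7 forms. H8 passes from B8 to C4: B8-H8 breaks and H8-C4 forms. C4-O7 drops to a single bond, and in the alcohol `C[C@H:4]([OH:7])c1ncco1` C4 carries four different substituents, drawn in one configuration. In `[BH2:8][NH:6]CC(=O)OC` N6 carries one hydrogen, B8 carries two, and neither atom bears a formal charge. A solvent model enters by single points alone, on the geometries optimised in the gas phase; the barriers told here are electronic energies, all at B3LYP-D3(BJ)/def2-SVP; as its zero a barrier has the separated molecules. From the gas phase to a conductor-like polarizable continuum model of toluene this step's barrier goes from 2.5 kcal/mol to 7.2 kcal/mol: the change of medium shifts the barrier by +4.7 kcal/mol. In the class as counted, 63 steps, this change of medium moves the barrier by +5.3 kcal/mol in the median; +4.6 kcal/mol to +5.9 kcal/mol covers eight of ten steps; this step does not belong to those counted and lies within that span. As for a further step of this class, its barrier in the gas phase plus 5.3 kcal/mol stands for the one in the conductor-like model of toluene, plus or minus 0.7 kcal/mol, the farthest that the span runs from its median; that margin is on the change of medium alone. For the step at hand, 2.5 kcal/mol plus 5.3 kcal/mol gives 7.8 kcal/mol; the calculation in the conductor-like model of toluene gives 7.2 kcal/mol, a distance of 0.6 kcal/mol, inside the margin; had nothing been added, 4.7 kcal/mol would lie between the two.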